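`[H]/[N:9]=[N:1]/C.N[CH:6]=[O:5]`

Two bonds have to be made: N9-C6 forms and N1-O5 forms. Nothing is cut outright. In the drawn structures C6-O5 drops to a single bond, and N1-N9 drops to a single bond as well.

Who brings which atoms? The molecule `[H]/[N:9]=[N:1]/C` carries N9, which bears a hydrogen, and N1, which bears a methyl group. The molecule `N[CH:6]=[O:5]` carries C6, which bears an amino group, and O5. Each molecule offers both ends of one double bond, so a ring closes, and the product is `C[N:1]1[O:5][CH:6](N)[NH:9]1`.

What shape does the saddle point take? There the reacting atoms N1, N9, C6 and O5 form a ring of four atoms.

How is the climb to that saddle point counted? For what comes next, the level is B3LYP-D3(BJ)/def2-SVP in the gas phase and the energies are given in electronic energy, unless something else is named; a barrier is counted from the separated molecules.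

How high is the climb at the level at which the structures were optimised? The calculation finds a barrier in electronic energy above the separated molecules at B3LYP-D3(BJ)/def2-SVP in the gas phase that comes to 67.3 kcal/mol.

What do the other levels give when the optimised structures are kept and only the energy is evaluated again? Leaving the dispersion term out gives a barrier in electronic energy above the separated molecules at B3LYP/def2-SVP//B3LYP-D3(BJ)/def2-SVP in the gas phase that comes to 71.0 kcal/mol. The remaining level yields a barrier in electronic energy above the separated molecules at ωB97M-V/def2-TZVP//B3LYP-D3(BJ)/def2-SVP in the gas phase that comes to 71.5 kcal/mol.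

How much of the number belongs to the dispersion term? Here, at B3LYP-D3(BJ)/def2-SVP, in electronic energy, the D3(BJ) dispersion term lowers the barrier, counted from the separated molecules, by 3.7 kcal/mol.

How does the number move on going to the remaining level? In the comparison, set against B3LYP-D3(BJ)/def2-SVP, ωB97M-V/def2-TZVP//B3LYP-D3(BJ)/def2-SVP raises the barrier, counted from the separated molecules, by 4.2 kcal/mol, both in electronic energy in the gas phase.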